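Start with what hangs on the reacting atoms in `[CH2:6]=[CH:4]/[CH:9]=[CH:3]/COC` and `[CH2:2]=[CH:5][N+](=O)[O-]`. In the four-carbon chain C3, C9, C4, C6, a methoxymethyl group sits on C3, and C6 is a bare methylene end. In the other molecule the nitro group sits on C5, next to the methylene end C2. Which bonds must change? C6-C5 forms and C3-C2 forms, and that closes a six-membered ring. C4-C9 rises to a double bond. C6-C4, C9-C3 and C5-C2 each drop to a single bond.

The step drawn here, read from left to right, is a Diels-Alder reaction.

What would you forecast from the drawing alone? The forecaster reasoned that the nitro group would leave its alkene poor in electrons. It reasoned that the weakly donating alkyl group on C3 would keep the other partner rich enough in electrons for a normal-demand reaction. The forecaster expected a concerted climb on the electronic surface from that pairing. The forecaster reasoned that trading two pi bonds for two sigma bonds in a new ring should make the step strongly exothermic, and that lost conjugation at the nitro alkene and the diene should temper this somewhat.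

What follows is electronic energy at ωB97M-V/def2-TZVP on geometries from B3LYP-D3(BJ)/def2-SVP in the gas phase wherever nothing else is named, with each barrier counted from the separated molecules. How high, then, is the climb? The calculation finds a 14.0 kcal/mol barrier in electronic energy above the separated molecules at ωB97M-V/def2-TZVP//B3LYP-D3(BJ)/def2-SVP in the gas phase. On that climb, the blind forecast of 15.5 kcal/mol for the barrier in electronic energy above the separated molecules at ωB97M-V/def2-TZVP//B3LYP-D3(BJ)/def2-SVP in the gas phase came out 1.5 kcal/mol too high, which counts as a hit. Across the whole step you get a reaction energy in electronic energy between the separate, relaxed molecules of the two sides at ωB97M-V/def2-TZVP//B3LYP-D3(BJ)/def2-SVP in the gas phase that comes to -50.1 kcal/mol. The blind forecast of -40.0 kcal/mol for the reaction energy in electronic energy between the separate, relaxed molecules of the two sides at ωB97M-V/def2-TZVP//B3LYP-D3(BJ)/def2-SVP in the gas phase came out 10.1 kcal/mol too high.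

Can you quote this saddle point in other ways? Go through the kinds of energy, one at a time. Add zero-point energy and you arrive at a 16.2 kcal/mol barrier in electronic energy with zero-point energy above the separated molecules at ωB97M-V/def2-TZVP//B3LYP-D3(BJ)/def2-SVP in the gas phase. Enthalpy brings a 15.2 kcal/mol barrier in enthalpy above the separated molecules at ωB97M-V/def2-TZVP//B3LYP-D3(BJ)/def2-SVP in the gas phase.

The free energy of activation is the difference in Gibbs free energy between the saddle point and the starting point, the quantity that enters a rate constant. Here the saddle point shows a 29.8 kcal/mol barrier in free energy (harmonic, 1 atm) above the separated molecules at ωB97M-V/def2-TZVP//B3LYP-D3(BJ)/def2-SVP in the gas phase. Treat the low modes with care and you see a 30.2 kcal/mol barrier in free energy (low modes after Grimme, 1 atm) above the separated molecules at ωB97M-V/def2-TZVP//B3LYP-D3(BJ)/def2-SVP in the gas phase. Change the standard state as well and you have a 28.4 kcal/mol barrier in free energy (low modes after Grimme, 1 M) above the separated molecules at ωB97M-V/def2-TZVP//B3LYP-D3(BJ)/def2-SVP in the gas phase.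

And where does the count begin? Every barrier so far starts from the separated molecules. Now start at the complex that the two molecules form, and you find a 17.8 kcal/mol barrier in electronic energy above the complex of the two partners at ωB97M-V/def2-TZVP//B3LYP-D3(BJ)/def2-SVP in the gas phase. The same start gives a 20.9 kcal/mol barrier in free energy (low modes after Grimme, 1 atm) above the complex of the two partners at ωB97M-V/def2-TZVP//B3LYP-D3(BJ)/def2-SVP in the gas phase. How far apart do the two zeros lie? Counted from the complex of the two partners the barrier in electronic energy at B3LYP-D3(BJ)/def2-SVP in the gas phase is 5.6 kcal/mol higher than counted from the separated molecules. The depth of the complex is no sharp number here: in a double-zeta basis close partners borrow each other's basis functions, and that lowers both the complex and the transition state by a few kcal/mol against the separated molecules.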